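I write the step down: `Fc1ccc([N:3]=[N+:2]=[N-:4])cc1.COC(=O)[CH:1]=[CH2:5]>>COC(=O)[C@H:1]1[N:4]=[N:2][N:3](c2ccc(F)cc2)[CH2:5]1`. N3 carries the para-fluorophenyl ring. N4 is the bare end of the azide, and N2 sits between them. C1 carries the ester group. C5 is a plain methylene end. I pair the ends: N3-C5 forms and N4-C1 forms. That closes a ring of five atoms: C1, N4, N2, N3 and C5. C5-C1 drops to a single bond. N3-N2 drops to a single bond.

The step drawn here, read from left to right, is a 1,3-dipolar cycloaddition of an azide to an alkene.

What should the barrier be? The forecaster reasoned that the ester group would lower the empty orbital of the alkene. It reasoned that this would narrow the gap to the filled orbital of the azide. The forecaster expected that the linear azide would need considerable distortion. What should the step release? The forecaster reasoned that one pi bond of the alkene and one of the azide would become two sigma bonds. It expected the azide to give up some stabilization of its own. The forecaster judged the step clearly downhill but not enormously so.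

I leave the reasoning there and turn to the calculation. Before any energy I fix the terms: what follows is electronic energy at ωB97M-V/def2-TZVP on geometries from B3LYP-D3(BJ)/def2-SVP in the gas phase, with each barrier counted from the separated molecules, wherever nothing else is named. The saddle point stands at a 16.1 kcal/mol barrier above the separated molecules, in electronic energy at ωB97M-V/def2-TZVP//B3LYP-D3(BJ)/def2-SVP in the gas phase. On the height of that climb: the blind forecast of 17.0 kcal/mol for the barrier in electronic energy above the separated molecules at ωB97M-V/def2-TZVP//B3LYP-D3(BJ)/def2-SVP in the gas phase came out 0.9 kcal/mol too high, which counts as a hit.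

Now I change the kind of energy, one term at a time. Zero-point energy is the vibrational energy that a molecule keeps even at absolute zero. With that term in, I have a 17.1 kcal/mol barrier above the separated molecules, in electronic energy with zero-point energy at ωB97M-V/def2-TZVP//B3LYP-D3(BJ)/def2-SVP in the gas phase. Enthalpy is the next kind, and it shows a 16.6 kcal/mol barrier above the separated molecules, in enthalpy at ωB97M-V/def2-TZVP//B3LYP-D3(BJ)/def2-SVP in the gas phase. Free energy comes next: I read a 29.2 kcal/mol barrier above the separated molecules, in free energy (harmonic, 1 atm) at ωB97M-V/def2-TZVP//B3LYP-D3(BJ)/def2-SVP in the gas phase. The low modes treated after Grimme give a 30.6 kcal/mol barrier above the separated molecules, in free energy (low modes after Grimme, 1 atm) at ωB97M-V/def2-TZVP//B3LYP-D3(BJ)/def2-SVP in the gas phase. I switch the standard state and keep the harmonic modes: that brings a 27.3 kcal/mol barrier above the separated molecules, in free energy (harmonic, 1 M) at ωB97M-V/def2-TZVP//B3LYP-D3(BJ)/def2-SVP in the gas phase. The same standard state with the Grimme treatment brings a 28.7 kcal/mol barrier above the separated molecules, in free energy (low modes after Grimme, 1 M) at ωB97M-V/def2-TZVP//B3LYP-D3(BJ)/def2-SVP in the gas phase.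

So far I have counted from the separated molecules. Now I move the zero. On the new zero the electronic climb is a 21.7 kcal/mol barrier above the complex of the two partners, in electronic energy at ωB97M-V/def2-TZVP//B3LYP-D3(BJ)/def2-SVP in the gas phase. The climb in free energy from that zero is a 24.4 kcal/mol barrier above the complex of the two partners, in free energy (harmonic, 1 atm) at ωB97M-V/def2-TZVP//B3LYP-D3(BJ)/def2-SVP in the gas phase. How far apart do the two zeros lie? Counted from the complex of the two partners the barrier in electronic energy at B3LYP-D3(BJ)/def2-SVP in the gas phase is 7.9 kcal/mol higher than counted from the separated molecules. Keep basis-set superposition in mind: with a double-zeta basis, partners that sit close use each other's basis functions, so the complex and the saddle point both come out a few kcal/mol too low relative to the separated molecules.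

Now I go to where the step leads. The path ends with a reaction energy of -22.6 kcal/mol between the minima at the two ends of the path, in electronic energy at ωB97M-V/def2-TZVP//B3LYP-D3(BJ)/def2-SVP in the gas phase. I note beside it a reaction energy of -17.9 kcal/mol between the minima at the two ends of the path, in electronic energy at B3LYP-D3(BJ)/def2-SVP in the gas phase. The separated molecules give a reaction energy of -28.2 kcal/mol between the separate, relaxed molecules of the two sides, in electronic energy at ωB97M-V/def2-TZVP//B3LYP-D3(BJ)/def2-SVP in the gas phase. The blind forecast of -28.0 kcal/mol for the reaction energy in electronic energy between the separate, relaxed molecules of the two sides at ωB97M-V/def2-TZVP//B3LYP-D3(BJ)/def2-SVP in the gas phase came out 0.2 kcal/mol too high, which counts as a hit.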